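`[H]/[N:1]=[N:3]\C=C.C[NH:5][CH2:6][NH2:9]`

Six atoms make up the ring at the saddle point in which the bonds change: H9, N1, N3, N5, C6 and N9. The two reacting molecules are `[H]/[N:1]=[N:3]\C=C` and `C[NH:5][CH2:6][NH2:9]`. In `[H]/[N:1]=[N:3]\C=C`, N1 carries a hydrogen and a double bond to N3, and N3 bears the vinyl group. In `C[NH:5][CH2:6][NH2:9]`, N5 carries the methyl group and is joined to the methylene carbon C6, and C6 is joined to N9, which holds H9. Two bonds form and two break. The hydrogen H9 passes from one nitrogen to another: N9-H9 breaks and H9-N1 forms. The nitrogen N5 passes from carbon to nitrogen: C6-N5 breaks and N5-N3 forms. C6-N9 rises to a double bond, which gives `C=N`. N3-N1 drops to a single bond, which leaves `C=C[N:3]([NH2:1])[NH:5]C`, where N3 holds N1, N5 and the vinyl group.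

The saddle point and the minima on both sides were optimised at B3LYP-D3(BJ)/def2-SVP; every other level named here is a single point on those geometries. Three questions are open. How high does this saddle point stand above the separated molecules? What is the energy of the reaction between the relaxed molecules of the two sides? How far does each answer differ from one level to the next?

What follows is electronic energy at B3LYP-D3(BJ)/def2-SVP in the gas phase wherever nothing else is named, with each barrier counted from the separated molecules. The calculation gives a barrier of 42.0 kcal/mol in electronic energy above the separated molecules at B3LYP-D3(BJ)/def2-SVP in the gas phase. The step comes with an 11.5 kcal/mol reaction energy in electronic energy between the separate, relaxed molecules of the two sides at B3LYP-D3(BJ)/def2-SVP in the gas phase.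

The next level to take leaves out the dispersion term. What does it make of the same step? It returns a barrier of 48.9 kcal/mol in electronic energy above the separated molecules at B3LYP/def2-SVP//B3LYP-D3(BJ)/def2-SVP in the gas phase. For the two sides there stands a 12.4 kcal/mol reaction energy in electronic energy between the separate, relaxed molecules of the two sides at B3LYP/def2-SVP//B3LYP-D3(BJ)/def2-SVP in the gas phase. At B3LYP-D3(BJ)/def2-SVP, in electronic energy, the D3(BJ) dispersion term lowers the barrier, counted from the separated molecules, by 6.9 kcal/mol.

Two further levels remain. What do they give for the step? One returns a barrier of 51.5 kcal/mol in electronic energy above the separated molecules at M06-2X/def2-TZVP//B3LYP-D3(BJ)/def2-SVP in the gas phase. Its figure for the two sides is a 13.3 kcal/mol reaction energy in electronic energy between the separate, relaxed molecules of the two sides at M06-2X/def2-TZVP//B3LYP-D3(BJ)/def2-SVP in the gas phase. Set against B3LYP-D3(BJ)/def2-SVP, M06-2X/def2-TZVP//B3LYP-D3(BJ)/def2-SVP raises the barrier, counted from the separated molecules, by 9.6 kcal/mol, both in electronic energy in the gas phase. The other returns a barrier of 53.3 kcal/mol in electronic energy above the separated molecules at ωB97M-V/def2-TZVP//B3LYP-D3(BJ)/def2-SVP in the gas phase. Its figure for the two sides is a 13.5 kcal/mol reaction energy in electronic energy between the separate, relaxed molecules of the two sides at ωB97M-V/def2-TZVP//B3LYP-D3(BJ)/def2-SVP in the gas phase. Set against B3LYP-D3(BJ)/def2-SVP, ωB97M-V/def2-TZVP//B3LYP-D3(BJ)/def2-SVP raises the barrier, counted from the separated molecules, by 11.3 kcal/mol, both in electronic energy in the gas phase.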